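`CC1(C)[NH:9][C@H:2]1C#N`

What sits on the two reacting atoms and next to them? C2 bears a cyano group and the hydrogen H2, N9 bears one hydrogen besides, and C2 and N9 are bonded to each other and to a third carbon that carries two methyl groups: `CC1(C)[NH:9][C@H:2]1C#N>>CC1(C)[NH2+:9][C-:2]1C#N`. The steps classed with this one are steps that start from one molecule, taken from two public data sets and computed anew; they share one pattern of bonds with it: a hydrogen-nitrogen bond forms and a carbon-hydrogen bond breaks. In the steps of one class the same bonds change and the same ones share an atom; the members have at most 9 non-hydrogen atoms.

What kind of molecule is the reactant? It is a neutral three-membered ring of one nitrogen and two carbons, with no formal charge on any atom. The carbon with the cyano group is drawn as a stereocentre, with a defined configuration.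

Where does the hydrogen go? H2 passes from C2 to N9, two atoms joined directly in the ring. The C2-H2 bond breaks and the N9-H2 bond forms in the same step.

What is new in the product? N9 now bears two hydrogens and a formal positive charge. C2 bears no hydrogen, carries a formal negative charge and is no longer drawn as a stereocentre.

Electronic energies in the gas phase, barriers from the minimum at the reactant end of the path; both levels on geometries from B3LYP-D3(BJ)/def2-SVP.

At B3LYP-D3(BJ)/def2-SVP this step's barrier is 61.4 kcal/mol, at ωB97M-V/def2-TZVP 61.9 kcal/mol: a move by +0.5 kcal/mol. Among the 223 steps of its class computed alike the median move is -0.8 kcal/mol; between -2.2 kcal/mol and +1.9 kcal/mol lie eight of ten: this step lies inside that span. The class's median move, -0.8 kcal/mol, is smaller than the allowance, so it is the allowance that counts; what carries over to a next step computed alike is the barrier at B3LYP-D3(BJ)/def2-SVP plus the class's median, with an allowance of 2.7 kcal/mol, as an estimate of the barrier at ωB97M-V/def2-TZVP: the sum lay that near in eight of ten or more of the steps counted. Taken as it is, this step's barrier at B3LYP-D3(BJ)/def2-SVP misses the one at ωB97M-V/def2-TZVP by 0.5 kcal/mol; the class's median added gives a sum of 60.6 kcal/mol, 1.3 kcal/mol away: within the allowance; for this one step adding the median widens the miss. This step is one of the 223 steps counted.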